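`[CoH:5]<-1(<-[C-]#[O+])(<-[CH2:1]=[CH:4]1CSc1n2c(-c3ccccc3)nc(c2cnn1)C)(<-[C-:3]#[O+])<-[C-]#[O+]`

A: Our organic partner is an allyl thioether. Its sulfur sits on a fused imidazole and triazine ring system that also carries a phenyl group and a methyl group, and its alkene carbons, C1 and C4, are bound to the cobalt atom Co5.

B: Here is the step: `[CoH:5]<-1(<-[C-]#[O+])(<-[CH2:1]=[CH:4]1CSc1n2c(-c3ccccc3)nc(c2cnn1)C)(<-[C-:3]#[O+])<-[C-]#[O+]>>[Co:5](<-[C-:3]#[O+])(<-[C-]#[O+])([C@@H:4](CSc1n2c(-c3ccccc3)nc(C)c2cnn1)[CH3:1])<-[C-]#[O+]`.

A: How do I read the drawing of the metal?

B: Arrows in the drawing mark ligand atoms that lend electrons to the metal, and neighbouring carbons with arrows are held side-on as one unit.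

A: What else sits on Co5?

B: H5 is bonded directly to the metal. At the start Co5 holds three carbon monoxide ligands.

A: And what kind of step is this?

B: In kind, the step is an insertion of an alkene into a cobalt-hydrogen bond that gives the branched alkyl.

A: I see C1 as the terminal alkene carbon, while C4 carries the methylene group that leads to the sulfur. In the end drawing, C4 is a stereocentre bonded to Co5, and C1 is a methyl group holding the former H5. Which atoms do the moving?

B: C1-H5 forms while Co5-H5 and Co5-C1 turn into an agostic contact.

A: Where do the shapes and energies come from?

B: Both geometries and energies were obtained with a neural network potential, OrbMol v2; OrbMol v2 approximates ωB97M-V/def2-TZVPD, and a small network trained at this level on similar steps corrected geometries and energies alike.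

A: Does the end drawing show everything that holds on the metal?

B: The drawing leaves it out, but at the end H5 and C1 are still held by Co5, an agostic contact.

A: How does the alkene lie in the starting form?

B: The alkene starts turned across the bond from Co5 to H5 and must line up on the way.

A: C3 is the carbon of a carbon monoxide ligand. Where does it stand?

B: At the start C3 stands opposite H5 on Co5, and at the end it stands beside H5.

A: How many ligand arrangements were computed, and which spin state?

B: One arrangement of the ligands was computed. All three points were treated with paired spins, as a singlet.

A: Were other sites on the organic partner tried?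

B: No other reactive group of the molecule was tested.

A: Now the shape along the way. What happens between C1 and H5?

B: C1-H5 moves from 1.65 Å at the top of the barrier to 1.17 Å in the final form.

A: And H5 on the metal?

B: At the top of the barrier Co5-H5 comes to 1.50 Å; it is 1.47 Å in the starting form and 1.74 Å in the final form.

A: And C1 on the metal?

B: Co5-C1 is 2.07 Å in the starting form, 2.13 Å at the top of the barrier and 2.20 Å in the final form.

A: What about the alkene carbons themselves?

B: C4-C1 is 1.39 Å in the starting form, 1.39 Å at the top of the barrier and 1.50 Å in the final form. At the top of the barrier Co5-C4 is 2.09 Å, in the final form 1.97 Å.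

A: What angle does H5 make with C4 at the metal?

B: The angle C4-Co5-H5 measures 89° at the top of the barrier.

A: Does C3 stay in place on Co5?

B: Co5-C3 moves from 1.83 Å through 1.77 Å at the top of the barrier to 1.79 Å.

A: And the energies?

B: Counting starts at the starting form, with gas-phase electronic energy. The path crosses a saddle point 8.0 kcal/mol above the start. One starting conformer stands behind the barrier.

A: How do the two ends compare?

B: End minus start is 0.3 kcal/mol, too little to call one the lower.

A: Is there a caution on those energies?

B: Zero-point energy is left out of the electronic energies, while a hydrogen moves in this step. The calculation did not choose which carbon ends on cobalt; the drawing set it.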